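Start with what sits on the reacting atoms in `[CH:2]#[N+:8][O-:4].CC[C:5]#[C:6]C>>CC[c:5]1[o:4][n:8][cH:2][c:6]1C`. As drawn, from left to right, this step is a 1,3-dipolar cycloaddition of a nitrile oxide to an alkyne. The nitrile oxide `[CH:2]#[N+:8][O-:4]` is a chain of three atoms: C2 carries one hydrogen and a triple bond to N8, N8 bears the formal positive charge, and O4 at the other end bears the formal negative charge. The alkyne `CC[C:5]#[C:6]C` is unsymmetrical: its triple bond runs between C5, which carries an ethyl group, and C6, which carries a methyl group. Two bonds form: C2-C6 joins the hydrogen-bearing carbon to the methyl-bearing alkyne carbon, and O4-C5 joins the oxygen to the ethyl-bearing one. C2-N8, drawn triple, drops to a double bond, and so does C6-C5. The product `CC[c:5]1[o:4][n:8][cH:2][c:6]1C` is a five-membered ring of C5, O4, N8, C2 and C6, with no formal charges left. Every barrier here is an electronic energy at B3LYP-D3(BJ)/def2-SVP; the structures are the gas-phase ones throughout, and a solvent model is laid on them in single-point calculations; barriers are heights above the separated molecules. This step's barrier stands at 13.6 kcal/mol in the gas phase and at 14.7 kcal/mol in a conductor-like polarizable continuum model of toluene; that makes a shift of +1.1 kcal/mol. In the class as counted, 285 steps, the shifts centre on a median of +1.1 kcal/mol, with eight of ten inside +0.6 kcal/mol to +1.6 kcal/mol; this step is one of the counted; it lies within that span. With a further step of the class in view, to get the barrier in the conductor-like model of toluene, add 1.1 kcal/mol to the one in the gas phase; the margin on that is 0.5 kcal/mol, the farthest that the span runs from its median; that margin is on the change of medium alone. Put to this step, the rule gives 13.6 kcal/mol plus 1.1 kcal/mol, or 14.7 kcal/mol: to the tenth the barrier computed in the conductor-like model of toluene; the barrier in the gas phase, left as it is, lies 1.1 kcal/mol from the value computed in the conductor-like model of toluene.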